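Student: When this ring gives off dinitrogen, which bonds change, and how far apart do the two reaction energies of the step stand?

Tutor: Take the groups on the reacting atoms in the step as drawn, `N#CCC[C:7]1(CCC#N)[N:9]=[N:4][CH2:8][S:2]1>>N#CCC[C-:7](CCC#N)[S+:2]=[CH2:8].[N:9]#[N:4]`: C7 bears two chains, each made of two methylene groups and a terminal cyano group, C8 is a methylene group with two hydrogens, and N4 and N9 carry no substituent at all. As drawn, from left to right, this step is a loss of dinitrogen from a 2,5-dihydro-1,3,4-thiadiazole to a reactive thiocarbonyl ylide, which goes on to a thiirane in the Barton-Kellogg olefination. On the left stands one molecule, `N#CCC[C:7]1(CCC#N)[N:9]=[N:4][CH2:8][S:2]1`, a five-membered ring of one sulfur, two nitrogens and two carbons, uncharged as drawn. On the right stand two molecules. One is the open-chain `[CH2:8]=[S+:2][C-:7](CCC#N)CCC#N`, with a positive formal charge on S2 and a negative formal charge on C7. The other is `[N:9]#[N:4]`, made of N9 and N4 alone. Two bonds break: C8-N4 and C7-N9, the two links that tie the nitrogen pair into the ring. No bond forms between atoms that were apart. C8-S2 rises to a double bond, and C8 becomes a methylene end on sulfur. N4-N9 rises to a triple bond.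

The geometries, the harmonic frequencies and the energies all come from one level, B3LYP-D3(BJ)/def2-SVP in the gas phase; throughout this class one molecule becomes two; for both reaction energies the reactant side's energy is taken off the product side's: a difference between the separate, relaxed molecules of the two sides; 298.15 K, every species an ideal gas at 1 atm; the entropy term means minus the temperature times the entropy of the product side less that of the reactant side, so lost entropy shows as a plus. The electronic reaction energy of this step, 12.1 kcal/mol, becomes -4.5 kcal/mol in free energy: the correction amounts to -16.6 kcal/mol. -13.3 kcal/mol is the entropy term by itself: splitting one molecule into two trades vibration for translation and rotation; zero-point energy and thermal enthalpy make up the other -3.3 kcal/mol of the correction. Leaving the class aside and counting all 8,900 computed steps in which one molecule becomes two, none larger than 27 non-hydrogen atoms, the middle one of the corrections is -15.2 kcal/mol; four in five stay between -17.1 kcal/mol and -13.4 kcal/mol; without a class to go by, the rule by the count of molecules gives the estimate: the electronic reaction energy less 15.2 kcal/mol, with a margin of 1.9 kcal/mol. The margin is too narrow for some kinds of splitting, though, which take off about 18 kcal/mol. In this one class 36 steps are counted: median correction -15.4 kcal/mol, four fifths of them between -16.4 kcal/mol and -14.7 kcal/mol; this step's own correction lies under that range. The reaction energy in free energy of a further step of this class is estimated as its electronic reaction energy less 15.4 kcal/mol, the margin being 1.0 kcal/mol, the greatest distance from the median inside that range; at least four in five of the counted steps lie within it; both margins are on the correction between the two kinds of energy, neither on the level's own error. On this step, by the count of molecules alone, 12.1 kcal/mol less 15.2 kcal/mol gives -3.1 kcal/mol, which lies 1.4 kcal/mol from the computed -4.5 kcal/mol: inside the count's margin of 1.9 kcal/mol. The class's rule yields 12.1 kcal/mol less 15.4 kcal/mol, that is -3.3 kcal/mol, and leaves 1.2 kcal/mol to the computed -4.5 kcal/mol: outside the class's margin of 1.0 kcal/mol; the nearer estimate is the class's. B3LYP-D3(BJ)/def2-SVP puts this step's electronic reaction energy too high: on the same geometries ωB97M-V/def2-TZVP gives +5.8 kcal/mol.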